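The question is how far along its path the saddle point of the step `COC(=O)C[C:7](=[O:2])[CH:3]=[C:4]=[O:10].FC(F)(F)[CH:8]=[O:5]>>COC(=O)C[C:7]1=[CH:3][C:4](=[O:10])[O:5][C@H:8](C(F)(F)F)[O:2]1` lies, and where that position stands among the steps of its own class.

Two bonds have to be made, O2-C8 and C4-O5, and each of them joins one reactant to the other. The step drawn here, read from left to right, is a [4+2] cycloaddition of an alpha-oxoketene with a carbonyl compound to a 1,3-dioxin-4-one.

The oxoketene `COC(=O)C[C:7](=[O:2])[CH:3]=[C:4]=[O:10]` is an open chain. Its reacting stretch runs over four atoms: the ketone oxygen O2, the ketone carbon C7, the methine carbon C3 and the ketene carbon C4, which carries O10. The carbonyl compound `[O:5]=[CH:8]C(F)(F)F` is trifluoroacetaldehyde, and it brings two atoms to the step, the carbonyl carbon C8 and the carbonyl oxygen O5.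

Each pair of atoms bonded in a reactant stays bonded in the product, as drawn. The changes in the drawing are these. O2-C8 forms. C4-O5 forms. O2-C7 drops to a single bond. C7-C3 rises to a double bond. C3-C4 drops to a single bond. C8-O5 drops to a single bond. In the drawing of the product, C4 keeps O10 as a carbonyl oxygen.

Now the groups at the reacting atoms. C7 bears a methylene group, and that methylene carries a methyl ester group, whose carbonyl carbon stands two bonds from C7. This side chain stays on C7 in the product, and the ester group is the same on both sides of the arrow. C3 bears one hydrogen. C8 bears one hydrogen and the trifluoromethyl group, which sits directly on this reacting atom.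

The product `COC(=O)C[C:7]1=[CH:3][C:4](=[O:10])[O:5][C@H:8](C(F)(F)F)[O:2]1` is a six-membered ring that holds two oxygens. Round the ring the atoms run O2, C7, C3, C4, O5, C8. In this ring C8 stands between O2 and O5 and is drawn as a stereocentre of one configuration. C7-C3 is the double bond of the ring, and C4 is its carbonyl carbon.

A bond's progress is the share made of its change in Wiberg bond order from end to end of the path; the energies, electronic, in the gas phase, at B3LYP-D3(BJ)/def2-SVP, count from the complex of the two partners. The barrier comes to 4.3 kcal/mol, the reaction energy to -24.6 kcal/mol. The saddle point has O2-C8 at 1.96 Å (bond order 0.31) and C4-O5 at 2.09 Å (bond order 0.20). 25%: so far, on the mean, the two forming bonds have come at the saddle point; over 136 steps of the class, computed alike, the median is 24%, and the middle eight tenths run from 19% to 32%: this step lies inside that span. Up to a reaction energy of -22.6 kcal/mol, their median, these steps make up the more downhill half, with saddle points at a median of 22%; the other half at 27%: in this class the bonds have come less far at the saddle points of the more downhill steps; this step is of the more downhill half. Three classes, computed alike and ordered by their median reaction energies, each with that median and, behind it, the median of how far the bonds have come at its saddle points: 52 steps of the kind a hydroboration of an alkyne by a free monomeric borane, boron and hydrogen adding to one side over four centres: -48.6 kcal/mol, 28%; this step's own class, 136 steps: -22.6 kcal/mol, 24%; 210 steps of the kind an electrocyclic ring opening of a cyclobutene: -9.5 kcal/mol, 45%. Within 8 points of the median of this step's class: there lie eight of ten or more of its steps, and so much a next step of the class has to allow for; less far the more downhill that next step is.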